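A: Here is the step: `[Pd:3]<-1(<-[CH:4](C(OC)=O)=[CH2:1]1)([Br:5])(<-[C:2]1N(C(C)C)C=CN1C(C)C)[c:6]1c(cccc1)/C=C/c1n(C[C@@H](O)C)c([N+]([O-])=O)cn1>>[Pd:3]<-12(<-[cH]3[c:6]1(c(/C=C/c1ncc([N+]([O-])=O)n1C[C@H](C)O)ccc3)[CH2:1][C@@H:4]2C(=O)OC)(<-[C:2]1N(C=CN1C(C)C)C(C)C)[Br:5]`. Begin at the far end of the start, where a carbon carrying a hydroxyl and a methyl group is joined through a methylene to a ring nitrogen of an imidazole.

B: And that ring carries a nitro group on one carbon, with an alkene on the carbon between its nitrogens?

A: Yes, and the alkene leads to a benzene ring, onto the carbon next to C6. C6 is bonded to the metal, Pd3.

B: The neural network potential OrbMol v2 produced the coordinates and energies. What else sits on Pd3?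

A: The ligands on Pd3 at the start include a diisopropyl imidazolylidene carbene and bromide. There is also the alkene C4-C1, with a methyl ester on C4. The step is the shift of an aryl carbon from palladium to a bound alkene.

B: Which atoms move?

A: In the drawing C6-C1 forms while Pd3-C1 breaks, C4-C1 drops from a double to a single bond and Pd3-C6 loosens. In the end structure C1 is a methylene, and C4 keeps its ester and its bond to Pd3.

B: How are the ligands arranged on Pd3?

A: On Pd3, C6 lies opposite Br5 at the start and C4 opposite C2 at the end, and no rearranged form was examined.

B: How does the alkene sit at the start?

A: At the start the alkene already lies in the plane of the other ligands, and the cost of turning it from an upright form is not counted.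

B: What holds the benzene ring at the end?

A: At the end the ring that moved is held side-on by Pd3, through C6 and a neighbouring carbon, drawn as two arrows.

B: Now the shape. What happens along the new link?

A: C6-C1 moves from 2.65 Å before the step to 1.97 Å in the transition structure and to 1.52 Å after the step. C4-C1 passes from 1.35 Å through 1.42 Å in the transition state to 1.52 Å.

B: And around the metal?

A: Pd3-C6 is 2.03 Å before the step and 2.11 Å at the saddle point. Pd3-C1 passes from 2.37 Å before the step to 2.34 Å at the saddle and to 2.73 Å after the step. Pd3-C4 goes from 2.13 Å at the saddle to 2.07 Å after the step. Pd3-Br5 is 2.55 Å before the step, 2.48 Å in the transition state and 2.45 Å after the step. At the transition state Pd3-C2 comes to 2.06 Å; it is 2.02 Å before the step and 2.11 Å after the step.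

B: Which energies do we read?

A: OrbMol v2 aims to copy ωB97M-V/def2-TZVPD, and a small network taught at this level on like steps corrected its electronic energies.

B: Then how does the path run?

A: Gas-phase electronic energy is meant, counted from the starting minimum, where nothing else is named. The path crosses a saddle point 10.4 kcal/mol above the start in electronic energy and meets a barrier of 10.8 kcal/mol in free energy (298 K, one atmosphere, low modes after Grimme). The path was traced from one initial conformer.

B: Where does it finish?

A: The end lies 10.0 kcal/mol below the start in electronic energy. From there the step faces a barrier of 20.4 kcal/mol in electronic energy for the way back. Thermal terms stem from the uncorrected potential. In free energy at 298 K the end lies at -9.3 kcal/mol against the start.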